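To make and break in `C[C:7](=[O:3])[O:6][C@H:1](C(F)(F)F)[CH3:5]>>C[C:7]([OH:3])=[O:6].FC(F)(F)[CH:1]=[CH2:5]`: H5-O3 forms, H5-C5 breaks and C1-O6 breaks. As drawn, from left to right, this step is an ester pyrolysis (syn elimination of an acid from a carboxylic or carbonic ester). The left side is one molecule, `C[C:7](=[O:3])[O:6][C@@H:1]([CH3:5])C(F)(F)F`, an acetate ester. C7 is its carbonyl carbon, and it carries a methyl group, a double bond to O3 and a single bond to O6. O6 links C7 to C1, a stereocentre drawn with one hydrogen, a trifluoromethyl group and the methyl carbon C5. H5 is one of the three hydrogens on C5. Neither O3 nor O6 carries a hydrogen in the ester. The right side is two molecules. `C[C:7](=[O:6])[OH:3]` is acetic acid: O3 is its hydroxyl oxygen, with the former H5 on it, and O6 is its carbonyl oxygen. `[CH2:5]=[CH:1]C(F)(F)F` is an alkene with the trifluoromethyl group on C1 and a terminal methylene at C5. C7-O3 drops to a single bond, O6-C7 rises to a double bond, and C5-C1 rises to a double bond. C1 is no stereocentre on the right. At the transition state, C1, C5, H5, O3, C7 and O6 form a ring of six atoms. A reaction energy is the difference between the separate, relaxed molecules of the two sides; one set of geometries, optimised at B3LYP-D3(BJ)/def2-SVP, serves both levels; all energies are electronic energies in the gas phase. For this step the calculation gives a reaction energy of 23.2 kcal/mol at B3LYP-D3(BJ)/def2-SVP and of 17.0 kcal/mol at B3LYP-D3(BJ)/def2-TZVP: a shift of -6.2 kcal/mol. Among the 220 steps counted for this class, the shift has its median at -5.3 kcal/mol; -6.3 kcal/mol to -4.7 kcal/mol holds eight of ten; among those counted, this step lies inside that span. On a further step of the class, the class's rule gives its reaction energy at B3LYP-D3(BJ)/def2-TZVP as the one at B3LYP-D3(BJ)/def2-SVP less 5.3 kcal/mol, usually to within 1.0 kcal/mol (how far the span above reaches from its median); such a margin covers the move from one level to the other and says nothing of the error left at the second. Worked on this step, 23.2 kcal/mol less 5.3 kcal/mol makes 17.9 kcal/mol; the calculation at B3LYP-D3(BJ)/def2-TZVP has 17.0 kcal/mol, a gap of 0.9 kcal/mol, inside the margin.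

How often such an estimate holds was counted on some computed cases of the class; for further cases it may hold less often.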